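What could the forecaster see, and what was hidden from it? It had the two drawn structures, the reactant `FC(F)(F)O[C:3]([CH2:2][O:9][CH:5]=[CH2:1])=[CH2:8]` and the product `FC(F)(F)O[C:3](=[CH2:2])[CH2:8][CH2:1][CH:5]=[O:9]`, the list of bonds that change, the shape asked for, and the method. It had no energy, no distance and no bond order from the calculation.

What can anyone read off those drawings? O9 links the vinyl group C5, C1 to the methylene C2. C2 is joined to C3, which bears the trifluoromethoxy group and the terminal methylene C8. In the product C1-C8 is a new bond and O9-C2 is lost. C5-O9 rises to a double bond and so does C2-C3, while C1-C5 drops to a single bond and C3-C8 drops to a single bond. The reacting atoms close a ring of six at the saddle point, and the shape on this path is the boat.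

How did the forecast get from there to its guesses? The forecaster reasoned that the trifluoromethoxy group on C3 would change the barrier only slightly. It reasoned that the group could not steer the geometry. The forecaster expected the boat to cost extra energy from eclipsing of the two fragments and from repulsion between the interior atoms, and it guessed its barrier on that ground. The forecaster pictured the new carbon-carbon bond as still long at the saddle point, and it pictured the carbon-oxygen bond as clearly stretched from its normal length. The forecaster thought that making and breaking would both be partly advanced and that the substituent would bias neither side, so it guessed a central transition state.

What has to be known before anything else about the saddle point? Whether it is one, and what moves in it. The optimised structure has a single imaginary frequency of 473i cm-1. Within that mode, of the stretching of the two forming and breaking bonds in the imaginary mode, C1-C8 makes up 46%, and of the stretching of the two forming and breaking bonds in the imaginary mode, O9-C2 makes up 54%. As for the course between the two ends, the path has a single stage.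

How long is the forming bond? The calculation finds C1-C8 measuring 2.36 Å at the transition state, to be set beside C1-C8 measuring 1.53 Å at the product end of the path. On this distance: the blind forecast of 2.25 Å for C1-C8 at the transition state is 0.11 Å shorter than the calculated value and counts as a hit.

And the breaking bond? It starts as O9-C2 measuring 1.41 Å at the reactant end of the path, and the saddle point shows O9-C2 measuring 1.91 Å at the transition state. The forecast of 1.95 Å for O9-C2 is 0.04 Å longer than the calculated value and counts as a hit.

Distances alone do not say how far a bond has changed, and a scale is needed: by bond order is meant the Wiberg bond order in the IAO basis, by charge the IAO charge, at B3LYP-D3(BJ)/def2-SVP. On that scale the saddle point has C1-C8 with a bond order of 0.31 at the transition state and O9-C2 with a bond order of 0.44. The four bonds that change order come out as C5-O9 with a bond order of 1.39, C2-C3 with a bond order of 1.34 and C1-C5 with a bond order of 1.52, along with C3-C8 with a bond order of 1.50. Expressed as progress, C1-C8 stands at 31% of its change in bond order, whereas O9-C2 stands at 54% of its change in bond order. At the transition state, O9-C2 is further along than C1-C8. On average the two forming and breaking bonds stand at 42% of their change in bond order at the transition state. Where on the path does that put the saddle point? The blind forecast that the transition state would be central holds: this is a central transition state.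

What remains is the energy, and a convention has to be fixed for it: the level is ωB97M-V/def2-TZVP//B3LYP-D3(BJ)/def2-SVP in the gas phase and the energies are given in electronic energy, unless something else is named; a barrier is counted from the reactant at its lowest located minimum. For the change from one side to the other the computation yields a -19.5 kcal/mol reaction energy in electronic energy between the separate, relaxed molecules of the two sides at ωB97M-V/def2-TZVP//B3LYP-D3(BJ)/def2-SVP in the gas phase. How high is the climb on the boat path? The answer is a barrier in electronic energy above the reactant at its lowest located minimum at ωB97M-V/def2-TZVP//B3LYP-D3(BJ)/def2-SVP in the gas phase that comes to 37.6 kcal/mol. Against that height, the blind forecast of 35.0 kcal/mol for the barrier in electronic energy above the reactant at its lowest located minimum at ωB97M-V/def2-TZVP//B3LYP-D3(BJ)/def2-SVP in the gas phase lies 2.6 kcal/mol under the calculated value.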